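`CC(=O)c1ccc([C@@H:6]2[CH:7]=[CH:2][CH2:5][S:4]2(=O)=O)cc1`

Start with the bonds. C6-S4 breaks and C5-S4 breaks, which takes the sulfur and its two oxygens out of the ring. C6-C7 rises to a double bond, C2-C5 rises to a double bond, and C7-C2 drops to a single bond. What do you have at the start? The reactant is `CC(=O)c1ccc([C@@H:6]2[CH:7]=[CH:2][CH2:5][S:4]2(=O)=O)cc1`, and its sulfur-bearing ring has five atoms. Read that ring round from the sulfur: S4, C6, C7, C2, C5, and back to S4. The aryl ring with the acetyl group stands on C6. What do you have at the end? The products are the diene `C=C/C=C/c1ccc(C(C)=O)cc1` and sulfur dioxide, `O=S=O`.

The step drawn here, read from left to right, is a cheletropic loss of sulfur dioxide from a 3-sulfolene to a diene.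

Now for the questions that are still open. How high is the saddle point between these two ends? And when someone quotes "the barrier" of this step, is there one number to quote, or several?

We need a convention before any energy: barriers are counted from the reactant at its lowest located minimum; unless something else is named they are given in electronic energy, in the gas phase, at ωB97M-V/def2-TZVP//B3LYP-D3(BJ)/def2-SVP. For this step the calculation finds a barrier in electronic energy above the reactant at its lowest located minimum at ωB97M-V/def2-TZVP//B3LYP-D3(BJ)/def2-SVP in the gas phase that comes to 29.4 kcal/mol.

Is that the number to carry away? Let us walk through the kinds of energy, one at a time, beginning with the zero-point energy. Here going from electronic energy to electronic energy with zero-point energy at B3LYP-D3(BJ)/def2-SVP in the gas phase lowers the barrier, counted from the reactant at its lowest located minimum, by 1.8 kcal/mol. That brings you to a barrier in electronic energy with zero-point energy above the reactant at its lowest located minimum at ωB97M-V/def2-TZVP//B3LYP-D3(BJ)/def2-SVP in the gas phase that comes to 27.6 kcal/mol.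

What about enthalpy? Going from electronic energy to enthalpy at B3LYP-D3(BJ)/def2-SVP in the gas phase lowers the barrier, counted from the reactant at its lowest located minimum, by 1.4 kcal/mol. The step then has a barrier in enthalpy above the reactant at its lowest located minimum at ωB97M-V/def2-TZVP//B3LYP-D3(BJ)/def2-SVP in the gas phase that comes to 28.0 kcal/mol.

The free energy of activation is the difference in free energy between the transition state and the reactant, the energy gap that enters a rate constant. Going from electronic energy to free energy (harmonic, 1 atm) at B3LYP-D3(BJ)/def2-SVP in the gas phase lowers the barrier, counted from the reactant at its lowest located minimum, by 2.9 kcal/mol. You now hold a barrier in free energy (harmonic, 1 atm) above the reactant at its lowest located minimum at ωB97M-V/def2-TZVP//B3LYP-D3(BJ)/def2-SVP in the gas phase that comes to 26.5 kcal/mol.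

And the low modes? Taken after Grimme, they give a barrier in free energy (low modes after Grimme, 1 atm) above the reactant at its lowest located minimum at ωB97M-V/def2-TZVP//B3LYP-D3(BJ)/def2-SVP in the gas phase that comes to 26.8 kcal/mol.

One choice remains, the standard state. Pass to the other standard state, and the harmonic treatment gives a barrier in free energy (harmonic, 1 M) above the reactant at its lowest located minimum at ωB97M-V/def2-TZVP//B3LYP-D3(BJ)/def2-SVP in the gas phase that comes to 26.5 kcal/mol. In that same standard state, the low modes after Grimme give a barrier in free energy (low modes after Grimme, 1 M) above the reactant at its lowest located minimum at ωB97M-V/def2-TZVP//B3LYP-D3(BJ)/def2-SVP in the gas phase that comes to 26.8 kcal/mol.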